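How high is the barrier of this step, and how far does that number differ from one level of theory to another?

Let us begin with the structures as drawn: `FC(F)(F)[C@@H:2]([C@H:6](F)[CH:8]=[CH2:9])[CH:4]=[CH2:7]>>FC(F)(F)/[CH:2]=[CH:4]/[CH2:7][CH2:9]/[CH:8]=[CH:6]\F`. On the left, C2 carries the trifluoromethyl group and a vinyl group made of C4 and C7. Its neighbour C6 carries a fluorine atom and a second vinyl group, made of C8 and C9. On the right, the trifluoromethyl group is still on C2 and the fluorine atom is still on C6, and each of these two carbons now stands at one end of the chain, in a double bond.

As drawn, from left to right, this step is a Cope rearrangement.

The drawing tells us what has to change: C6-C2 breaks and C9-C7 forms. C8-C6 rises to a double bond, and so does C2-C4, while C9-C8 and C4-C7 each drop to a single bond. At the saddle point the reacting atoms form a ring of six atoms, lying roughly as in the boat form of cyclohexane.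

That saddle point and the minima on both sides were optimised at B3LYP-D3(BJ)/def2-SVP, and every other level here is a single point on those geometries. Two questions are open. How high does the saddle point stand above the reactant? And what does each of the other levels give for these structures?

For what comes, the level is B3LYP-D3(BJ)/def2-SVP in the gas phase, the energies are given in electronic energy and a barrier is counted from the reactant at its lowest located minimum, unless something else is named.

The optimised structures themselves give a 37.3 kcal/mol barrier at B3LYP-D3(BJ)/def2-SVP in the gas phase, in electronic energy, above the reactant at its lowest located minimum. Now to the single points, one basis set after the other. The first of them brings a 43.3 kcal/mol barrier at M06-2X/6-31G(d)//B3LYP-D3(BJ)/def2-SVP in the gas phase, in electronic energy, above the reactant at its lowest located minimum. The second brings a 42.7 kcal/mol barrier at M06-2X/def2-TZVP//B3LYP-D3(BJ)/def2-SVP in the gas phase, in electronic energy, above the reactant at its lowest located minimum.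

Now the product against the reactant, taken in the same order of levels. The optimised structures give a -1.8 kcal/mol reaction energy at B3LYP-D3(BJ)/def2-SVP in the gas phase, in electronic energy, between the reactant and the product, each at its lowest located minimum. The first single point brings a -0.8 kcal/mol reaction energy at M06-2X/6-31G(d)//B3LYP-D3(BJ)/def2-SVP in the gas phase, in electronic energy, between the reactant and the product, each at its lowest located minimum. The second brings a -1.6 kcal/mol reaction energy at M06-2X/def2-TZVP//B3LYP-D3(BJ)/def2-SVP in the gas phase, in electronic energy, between the reactant and the product, each at its lowest located minimum.

Let us return to the barrier and set each single point beside the level of the geometry. Taking the first single point, from B3LYP-D3(BJ)/def2-SVP to M06-2X/6-31G(d)//B3LYP-D3(BJ)/def2-SVP the barrier, counted from the reactant at its lowest located minimum, rises by 6.0 kcal/mol; both barriers are in electronic energy in the gas phase. Taking the second, from B3LYP-D3(BJ)/def2-SVP to M06-2X/def2-TZVP//B3LYP-D3(BJ)/def2-SVP the barrier, counted from the reactant at its lowest located minimum, rises by 5.4 kcal/mol; both barriers are in electronic energy in the gas phase.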